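`CC(=O)OC[C:7]1=[CH:9][C@H:8](C)[S:4](=O)(=O)[CH2:1]1>>CC(=O)OC[C:7](/[CH:9]=[CH:8]/C)=[CH2:1].O=[S:4]=O`

`C[C@H:8]1[CH:9]=[C:7](c2ccncc2)[CH2:1][S:4]1(=O)=O>>C/[CH:8]=[CH:9]/[C:7](c1ccncc1)=[CH2:1].O=[S:4]=O`

The two reactions drawn here belong to one class: read from left to right, each is a cheletropic loss of sulfur dioxide from a 3-sulfolene to a diene.

One thing differs between the two drawings: the group on C7 is an acetoxymethyl group in the acetoxymethyl member and a pyridyl ring, joined through its carbon opposite the ring nitrogen, in the 4-pyridyl member. Each starting material is a five-membered ring of four carbons and one sulfur, with two oxygens on the sulfur and one double bond in the ring. Going round from S4, C1 is a methylene, C7 carries the varied group, C9 carries one hydrogen, and C8 carries a methyl group and one hydrogen and closes back to S4. The ring double bond joins C7 and C9. Two bonds break, C1-S4 and C8-S4, and the same two break in both members. Along the carbon chain, C8-C9 rises to a double bond, C7-C1 rises to a double bond, and C9-C7 drops to a single bond. C7 keeps all its neighbours and itself loses no bond. It stands next to C1, which loses its bond to S4, so the varied group sits one atom away from a breaking bond. The products are sulfur dioxide, made of S4 and its two oxygens, and an open-chain diene with a terminal methylene at C1, the methyl group on C8 and the varied group on C7.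

The geometries come from B3LYP-D3(BJ)/def2-SVP for both levels; gaps of 1.0 kcal/mol or less are left uncalled; electronic energy and the gas phase hold for every barrier here; either member's barrier starts from the reactant at its lowest located minimum.

At B3LYP/def2-SVP, the acetoxymethyl member has a barrier of 17.3 kcal/mol and the 4-pyridyl member one of 19.4 kcal/mol; the acetoxymethyl member's is the lower by 2.1 kcal/mol.

The acetoxymethyl member comes to a barrier of 16.2 kcal/mol at B3LYP-D3(BJ)/def2-SVP, the 4-pyridyl member to one of 19.9 kcal/mol; between the two lies a gap of 3.7 kcal/mol, the acetoxymethyl member being the lower.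

Set against B3LYP/def2-SVP, B3LYP-D3(BJ)/def2-SVP moves the acetoxymethyl member's barrier by -1.1 kcal/mol and the 4-pyridyl member's by +0.5 kcal/mol: the gap (the 4-pyridyl member's barrier less the acetoxymethyl member's) goes from +2.1 kcal/mol to +3.7 kcal/mol and so moves by 1.6 kcal/mol.

Across 397 counted pairs of 293 reactions in this class, a gap moves by 0.5 kcal/mol in the median where a barrier moves by 0.7 kcal/mol (sizes alone), and by 1.1 kcal/mol or less in eight pairs of ten; where the gap is called at B3LYP/def2-SVP, in 246 pairs, the order holds at B3LYP-D3(BJ)/def2-SVP in 192, turns in none and is too close to call in 54; the count holds this pair too.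

As for a further pair of this class, the gap at B3LYP-D3(BJ)/def2-SVP is usually found within 1.1 kcal/mol of the gap at B3LYP/def2-SVP; against a gap's 0.5 kcal/mol, a barrier's own median move is 0.7 kcal/mol: more, but not twice as much; how true either level is lies outside these numbers.

This pair's own move of the gap, 1.6 kcal/mol, lies beyond the 1.1 kcal/mol of eight in ten; and the order stands: the lower barrier is the acetoxymethyl member's at B3LYP/def2-SVP and at B3LYP-D3(BJ)/def2-SVP.

How often such an estimate holds was counted on some computed cases of the class; for further cases it may hold less often.

On the same geometries the more reliable ωB97M-V/def2-TZVP gives barriers of 30.7 kcal/mol for the acetoxymethyl member and 32.5 kcal/mol for the 4-pyridyl member.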